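Note to self, reading straight off the drawing: `[N-:5]=[N+:3]=[O:7].FC(F)(F)c1ccc([C:9]#[CH:1])cc1>>FC(F)(F)c1ccc(-[c:9]2[n:5][n:3][o:7][cH:1]2)cc1`. On the alkyne, C9 carries a benzene ring and C1 carries a single hydrogen. C9 is bonded directly to one ring carbon, and the trifluoromethyl group stands on the ring carbon opposite that one. The other molecule has no groups at all: it is an open chain of three atoms, with N3 in the middle and O7 and N5 at the ends. Its formal charges are plus on N3 and minus on N5, with none on O7.

The step drawn here, read from left to right, is a 1,3-dipolar cycloaddition of nitrous oxide to an alkyne.

The two ends of the chain are the atoms that bond to the alkyne carbons. O7 goes with C1, the carbon with the hydrogen, and N5 goes with C9, the carbon with the benzene ring. Two bonds form in the same step: O7-C1 and N5-C9. C1-C9 is drawn as a triple bond in the alkyne and as a ring bond in the product. O7-N3 and N3-N5, each drawn double in the reactant, are ring bonds in the product as well. At the saddle point the reacting atoms form a ring of five atoms. The product has a new five-membered ring with no formal charges, attached to the benzene ring through C9. C1 now bears O7 and its hydrogen, and C9 bears N5 and the benzene ring.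

One level throughout, B3LYP-D3(BJ)/def2-SVP, geometries and harmonic frequencies included; 298.15 K, ideal gases at 1 atm each; in this class two molecules meet at the saddle point; each barrier is taken from the separated molecules. The Gibbs free energy of activation is the electronic barrier plus the changes in zero-point energy and thermal enthalpy, plus the entropy term, which is minus the temperature times the change in entropy. In electronic energy the barrier is 24.6 kcal/mol, in free energy 35.4 kcal/mol: this step's correction comes to +10.8 kcal/mol. +10.7 kcal/mol is the entropy term by itself: where two molecules moved and turned freely, one unit does so at the saddle point, and the rest has become vibration. The class is counted over 119 steps: their median correction is +11.0 kcal/mol, and four in five of them fall between +10.5 kcal/mol and +12.3 kcal/mol; the step told here lies inside that range. The class's lesson for a further step: electronic barrier plus 11.0 kcal/mol for the barrier in free energy; a margin of 1.3 kcal/mol covered at least four in five counted steps. Here: 35.6 kcal/mol by the sum, 35.4 kcal/mol by the calculation: 0.2 kcal/mol apart, inside the margin.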